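Two molecules and one ring to close. The forecaster thought at once of a cycloaddition in which both new bonds would form in one go. I retell its reasoning before I look at anything computed.

The structures come before that. Partner A is `Br[c:4]1[cH:9][cH:2]o[cH:1]1`, which bears C1, C2, C4 and C9, and partner B is `[CH2:6]=[CH:5]C(=O)OC`, which bears C5 and C6. Partner A is a ring of five atoms with one oxygen, and bromine stands on C4. C1 and C2 are the two carbons next to that oxygen. Partner B has a carbon-carbon double bond, C6-C5, with the ester group on C5 and nothing but hydrogens on C6. In the product `COC(=O)[C@@H:5]1[CH2:6][C@@H:2]2[CH:9]=[C:4](Br)[C@H:1]1O2` the oxygen bridges C1 and C2. C2-C6 forms. C1-C5 forms. C6-C5 drops to a single bond. C9-C4 rises to a double bond. The reacting atoms make a ring of six atoms at the saddle point, endo, with the ester s-cis.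

Now the forecaster's line of thought. The forecaster reasoned that partner A would be a reluctant four-carbon component, since its cyclic stabilisation should have to be given up on the way. It expected the barrier to stand above that of an open-chain analogue. The forecaster argued that the bromine next to C1 would pull electron density away and should push the barrier up further. The forecaster thought that the ester would make the alkene a good acceptor. It also expected a penalty in free energy for joining two molecules into one.

On the lengths, the forecaster reasoned that C6 should carry the bigger share of the accepting orbital, since it bears no substituent. It expected C2-C6 to be the shorter contact at the saddle point. The forecaster pictured C1-C5 as the long one, at the carbon with the ester. The forecaster judged that the transition state should be central, given a ring stabilisation partly surrendered and a shorter bond roughly midway.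

That is the forecast. Now I go through the calculation, item by item.

I start with geometry. The optimised saddle point has C2-C6 at 1.96 Å at the transition state. On this contact, the forecast of 2.10 Å for C2-C6 came out 0.14 Å too long, which counts as a hit. Then the other contact. I find C1-C5 at 2.34 Å. The forecast of 2.55 Å for C1-C5 came out 0.21 Å too long.

Is it a true saddle point? It shows a single imaginary frequency of 523i cm-1. In that mode, C2-C6 makes up 72% of the stretching of the two forming bonds in the imaginary mode.

Next I ask how far the bonds have come. I need a convention for that: bond orders are Wiberg bond orders in the IAO basis and charges are IAO charges, at B3LYP-D3(BJ)/def2-SVP. By that measure, C2-C6 has covered 54% of the way to its product bond order at the transition state, and C1-C5 has covered 34% of the way to its product bond order. I also want one figure for the pair: the two forming bonds have made 44% of their change in bond order on average. As to where the saddle point lies along the path, the blind forecast that the transition state would be central holds: the transition state is central.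

What about electron flow between the two molecules? The orbitals come before the charge: the gap from the HOMO of partner A to the LUMO of partner B at B3LYP-D3(BJ)/def2-SVP, 5.1 eV, is smaller than the gap from the HOMO of partner B to the LUMO of partner A at B3LYP-D3(BJ)/def2-SVP, 7.4 eV. The charge itself is next: partner A has given up 0.14 e of charge at the transition state.

Now energies. The convention comes before any of them: barriers are counted from the separated molecules; unless something else is named they are given in free energy (harmonic, 1 atm), in the gas phase, at PBE0-D3(BJ)/def2-SVP//B3LYP-D3(BJ)/def2-SVP. I begin with what the bending of each molecule costs. The 21.1 kcal/mol of electronic energy to distort partner A, the 12.1 kcal/mol of electronic energy to distort partner B and the electronic interaction energy of -20.6 kcal/mol between them add up to the barrier of 12.6 kcal/mol in electronic energy above the separated molecules at B3LYP-D3(BJ)/def2-SVP in the gas phase.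

Where does the path end? The computed balance is a reaction energy in free energy (harmonic, 1 atm) between the separate, relaxed molecules of the two sides at PBE0-D3(BJ)/def2-SVP//B3LYP-D3(BJ)/def2-SVP in the gas phase that comes to -5.3 kcal/mol.

The barrier itself remains. The climb comes out as a 23.9 kcal/mol barrier in free energy (harmonic, 1 atm) above the separated molecules at PBE0-D3(BJ)/def2-SVP//B3LYP-D3(BJ)/def2-SVP in the gas phase. Against that value, the blind forecast of 29.5 kcal/mol for the barrier in free energy (harmonic, 1 atm) above the separated molecules at PBE0-D3(BJ)/def2-SVP//B3LYP-D3(BJ)/def2-SVP in the gas phase came out 5.6 kcal/mol too high. On the same geometries the more reliable ωB97M-V/def2-TZVP gives this step an electronic barrier of 16.7 kcal/mol and a reaction energy of 0.0 kcal/mol in free energy.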